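`C/[C:4](C(=O)C(F)(F)F)=[S+:3]\[O-:2].CS[CH:7]=[CH2:6]`

The ring in which the bonds change has five atoms, O2, S3, C4, C6 and C7, and the reaction that closes it is `C/[C:4](C(=O)C(F)(F)F)=[S+:3]\[O-:2].CS[CH:7]=[CH2:6]>>CS[C@H:7]1[O:2][S:3][C@:4](C)(C(=O)C(F)(F)F)[CH2:6]1`. C4 carries a methyl group and a carbonyl group bearing a trifluoromethyl group, and C7 carries the methylthio group. Two bonds form, C4-C6 and O2-C7. C4-S3 drops to a single bond, and C6-C7 drops to a single bond. The step drawn here, read from left to right, is a 1,3-dipolar cycloaddition of a sulfine (a thiocarbonyl oxide) to an alkene. This sulfine has two forms, and this step starts from the one with the larger group on carbon across from the oxygen; its barrier and reaction energy count from that form alone.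

The transition state of this step is exo, and the carbonyl group on C4 is s-cis. This one saddle point can be quoted as several numbers. How high does it stand above the two molecules apart? What other starting point does the path offer? What do other levels and a surrounding medium make of the same structures?

A number needs its convention: the level is ωB97M-V/def2-TZVP//B3LYP-D3(BJ)/def2-SVP in the gas phase, the energies are given in electronic energy and a barrier is counted from the separated molecules, unless something else is named. Counted in this way, the saddle point of the ring closure stands at a 17.2 kcal/mol barrier at ωB97M-V/def2-TZVP//B3LYP-D3(BJ)/def2-SVP in the gas phase, in electronic energy, above the separated molecules.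

The second question concerns the zero. The reactant end of the path is a minimum, and it is a starting point of its own. For this second zero the calculation gives a 23.3 kcal/mol barrier at ωB97M-V/def2-TZVP//B3LYP-D3(BJ)/def2-SVP in the gas phase, in electronic energy, above the complex of the two partners. How far apart do the two zeros lie at the level of the geometry? Counted from the complex of the two partners the barrier in electronic energy at B3LYP-D3(BJ)/def2-SVP in the gas phase is 11.4 kcal/mol higher than counted from the separated molecules. The depth of the complex is no sharp number here: in a double-zeta basis close partners borrow each other's basis functions, and that lowers both the complex and the transition state by a few kcal/mol against the separated molecules.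

What does the level of theory do when every structure stays as it is? With the saddle point and the minima on both sides kept as optimised at B3LYP-D3(BJ)/def2-SVP, the barrier in electronic energy above the separated molecules in the gas phase comes to 5.5 kcal/mol at B3LYP-D3(BJ)/def2-SVP, 16.1 kcal/mol at B3LYP/6-31G(d), 5.1 kcal/mol at PBE0-D3(BJ)/def2-SVP, 11.4 kcal/mol at ωB97X-D/def2-SVP and 17.2 kcal/mol at ωB97M-V/def2-TZVP. Each of these values can be set beside the one from the level on which the geometry was optimised. In the first comparison, set against B3LYP-D3(BJ)/def2-SVP, B3LYP/6-31G(d)//B3LYP-D3(BJ)/def2-SVP raises the barrier, counted from the separated molecules, by 10.6 kcal/mol; both barriers are in electronic energy in the gas phase. In the second, set against B3LYP-D3(BJ)/def2-SVP, PBE0-D3(BJ)/def2-SVP//B3LYP-D3(BJ)/def2-SVP moves the barrier, counted from the separated molecules, by 0.4 kcal/mol: the two values count as about the same; both barriers are in electronic energy in the gas phase. In the third, set against B3LYP-D3(BJ)/def2-SVP, ωB97X-D/def2-SVP//B3LYP-D3(BJ)/def2-SVP raises the barrier, counted from the separated molecules, by 5.9 kcal/mol; both barriers are in electronic energy in the gas phase.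

One change is left: a continuum around the molecules. How far does it move the count? At B3LYP-D3(BJ)/def2-SVP, in electronic energy, a conductor-like polarizable continuum model of acetonitrile in place of the gas phase raises the barrier, counted from the separated molecules, by 1.7 kcal/mol. A second model of that solvent gives a shift of its own: at B3LYP-D3(BJ)/def2-SVP, in electronic energy, the SMD (solvation model based on density) continuum model of acetonitrile in place of the gas phase raises the barrier, counted from the separated molecules, by 1.1 kcal/mol. For the other solvent, at B3LYP-D3(BJ)/def2-SVP, in electronic energy, a conductor-like polarizable continuum model of toluene in place of the gas phase moves the barrier, counted from the separated molecules, by 1.0 kcal/mol: the two values count as about the same, and at B3LYP-D3(BJ)/def2-SVP, in electronic energy, the SMD (solvation model based on density) continuum model of toluene in place of the gas phase moves the barrier, counted from the separated molecules, by 1.0 kcal/mol: the two values count as about the same.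

Where does the step lead? It ends in the five-membered ring of `CS[C@H:7]1[O:2][S:3][C@:4](C)(C(=O)C(F)(F)F)[CH2:6]1`, where O2 is bonded to S3 and C7, and C4 is bonded to S3 and C6. The step has a -27.6 kcal/mol reaction energy at ωB97M-V/def2-TZVP//B3LYP-D3(BJ)/def2-SVP in the gas phase, in electronic energy, between the minima at the two ends of the path. The path has a -26.6 kcal/mol reaction energy at B3LYP-D3(BJ)/def2-SVP in the gas phase, in electronic energy, between the minima at the two ends of the path.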